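`C/[N:5]=[CH:3]/[CH:2]=[N+:8]=[N-:1]>>C[n:5]1[cH:3][cH:2][n:8][n:1]1`

`CC(C)[C:2](/[CH:3]=[N:5]/C)=[N+:8]=[N-:1]>>CC(C)[c:2]1[cH:3][n:5](C)[n:1][n:8]1`

Read from left to right, both reactions drawn here are of one class: each is a ring closure of an alpha-diazoimine to a 1,2,3-triazole.

Same in the hydrogen member and the isopropyl member: an open chain of five atoms, N5, C3, C2, N8, N1, with a methyl group on the imine nitrogen N5, the imine double bond N5-C3, and a diazo unit at the other end, N8 carrying the formal positive charge and the terminal N1 the formal negative one. N5-N1 forms and closes the chain into a ring; no bond breaks. N5-C3 and C2-N8 drop to single bonds and C3-C2 rises to a double bond. The one change is the group on C2: a hydrogen atom in the hydrogen member, an isopropyl group in the isopropyl member. It sits on neither N5 nor N1 and next to neither: C3 stands between C2 and N5, N8 between C2 and N1. Each product is a neutral triazole, a five-membered ring of three nitrogens and two carbons.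

Which barrier is the lower is said only for gaps over 1.0 kcal/mol; a barrier means, for both members, the height above the reactant at its lowest located minimum; electronic energy and the gas phase hold for every barrier here; no structure is optimised anew for either level: the geometries are those of B3LYP-D3(BJ)/def2-SVP.

At B3LYP-D3(BJ)/def2-SVP one finds a barrier of 7.9 kcal/mol for the hydrogen member and of 10.3 kcal/mol for the isopropyl member; between the two lies a gap of 2.4 kcal/mol, the hydrogen member being the lower.

At B3LYP-D3(BJ)/def2-TZVP, the hydrogen member has a barrier of 9.1 kcal/mol and the isopropyl member one of 10.9 kcal/mol; the hydrogen member's is the lower by 1.8 kcal/mol.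

With the change of level the hydrogen member's barrier moves by +1.2 kcal/mol and the isopropyl member's by +0.6 kcal/mol; taken as the isopropyl member's barrier less the hydrogen member's, the gap is +2.4 kcal/mol at B3LYP-D3(BJ)/def2-SVP and +1.8 kcal/mol at B3LYP-D3(BJ)/def2-TZVP, a move of 0.6 kcal/mol.

For the 31 pairs counted in this class, which 31 reactions make up, a barrier's move has a median size of 1.2 kcal/mol, a gap's move one of 0.2 kcal/mol, and eight of ten gaps move by no more than 0.7 kcal/mol; the order that is called at B3LYP-D3(BJ)/def2-SVP, in 18 pairs, stands at B3LYP-D3(BJ)/def2-TZVP in 15, is turned round in none and is too close to call in 3; this pair is among those counted.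

If a further pair of this class is in question, the estimate of the gap at B3LYP-D3(BJ)/def2-TZVP is the gap at B3LYP-D3(BJ)/def2-SVP, to within 0.7 kcal/mol in eight cases of ten; a single barrier is another matter: its median move, 1.2 kcal/mol, is at least twice the gap's, 0.2 kcal/mol; what is counted is how the change of level carries through a pair, not the error of either level.

Here the gap moves by 0.6 kcal/mol and so lies within the 0.7 kcal/mol that eight of ten keep; the pair's order holds: the hydrogen member has the lower barrier at B3LYP-D3(BJ)/def2-SVP and at B3LYP-D3(BJ)/def2-TZVP.

How often such an estimate holds was counted on some computed cases of the class; for further cases it may hold less often.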